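`COc1ccc([CH2:5][C:8][O:7]C)cc1`

Two neighbouring carbons carry this reaction. C8 bears a methoxy group through O7, its only other bond goes to C5, and it holds no hydrogen. C5 holds H5, a second hydrogen and a benzene ring, and that ring has a further methoxy group on the position opposite C5. The step as drawn is `COc1ccc([CH2:5][C:8][O:7]C)cc1>>COc1ccc(/[CH:5]=[CH:8]/[O:7]C)cc1`.

As drawn, from left to right, this step is a 1,2-shift of hydrogen in a singlet carbene.

Reading across the arrow, H5 moves from C5 to the adjacent carbon, C8. The bond H5-C8 forms, H5-C5 breaks, and C5-C8 rises to a double bond. On the right, C5 holds one hydrogen and the ring, and C8 holds the former H5 and the methoxy group. The ring and both methoxy groups stay on the atoms that carry them on the left. The drawing names the bonds that change and leaves open the place of the transition state and its height.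

To follow the path, some terms are needed. The level is B3LYP-D3(BJ)/def2-SVP in the gas phase and the energies are given in electronic energy, unless something else is named; a barrier is counted from the minimum at the reactant end of the path. Bond orders are Wiberg bond orders in the IAO basis. The path has a single stage.

Where does H5 stand between C5 and C8 on the climb? 28% into the stretch of the path in which the bonds change, the electronic energy at B3LYP-D3(BJ)/def2-SVP in the gas phase stands at 9.2 kcal/mol above the minimum at the reactant end of the path; H5-C8 is 1.62 Å long (bond order 0.14), H5-C5 is 1.15 Å long (0.76).

Where on the path does the transition state lie? The transition state lies at 57% of the stretch of the path in which the bonds change.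

How high is that transition state? The calculation finds a 17.4 kcal/mol barrier in electronic energy above the minimum at the reactant end of the path at B3LYP-D3(BJ)/def2-SVP in the gas phase, and beside it a 19.2 kcal/mol barrier in electronic energy above the minimum at the reactant end of the path at ωB97M-V/def2-TZVP//B3LYP-D3(BJ)/def2-SVP in the gas phase.

How far have the bonds H5-C8 and H5-C5 changed at the transition state? The two forming and breaking bonds have made 49% of their change in bond order at the transition state, on average: by that measure (under 40% early, over 60% late) it is central; where it lies on the way, in per cent of the stretch, is another measure.

Beyond the saddle point, the atoms to look at are H5, C5 and C8 once more: 75% into the stretch of the path in which the bonds change, the electronic energy at B3LYP-D3(BJ)/def2-SVP in the gas phase stands at 10.3 kcal/mol above the minimum at the reactant end of the path; H5-C8 is 1.21 Å long (bond order 0.71), H5-C5 is 1.52 Å long (0.21). At 75% of that stretch the path is not yet at its end: the energy there lies 65.3 kcal/mol above the minimum at the product end of the path. The step has a reaction energy in electronic energy between the minima at the two ends of the path at B3LYP-D3(BJ)/def2-SVP in the gas phase that comes to -55.0 kcal/mol.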